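`C1C[C@@H:8]([O:5][CH:7]=[O:6])[CH2:4]C1>>[OH:6][CH:7]=[O:5].C1C[CH:8]=[CH:4]C1`

`C[CH2:4][CH2:8][O:5][CH:7]=[O:6]>>C[CH:4]=[CH2:8].[O:5]=[CH:7][OH:6]`

The two reactions drawn here belong to one class: read from left to right, each is an ester pyrolysis (syn elimination of an acid from a carboxylic or carbonic ester).

Both the cyclopentyl member and the propyl member are formate esters: O5 is bonded to C7, which carries the carbonyl oxygen O6. The same bonds change in both. The H4-O6 bond forms, the H4-C4 bond breaks and the C8-O5 bond breaks. C4-C8 rises to a double bond, O5-C7 gains double-bond character and C7-O6 drops to a single bond. The reacting atoms form a ring of six atoms at the transition state. The one group changed is the group on O5, and it holds C8 and C4, atoms that gain or lose bonds. In the cyclopentyl member that group is a five-membered carbon ring, with C8 and C4 as neighbours in it. In the propyl member it is an open chain, with a methyl group on C4. The cyclopentyl member gives formic acid and cyclopentene, the propyl member formic acid and propene.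

For either member a barrier is the height above the reactant at its lowest located minimum; two barriers that lie 1.0 kcal/mol or less apart count as too close to call; the barriers are given at B3LYP-D3(BJ)/def2-SVP, in the gas phase, all of them; no structure is optimised anew for the other kind of energy: geometries and harmonic frequencies are those of B3LYP-D3(BJ)/def2-SVP; to get the zero-point-corrected energy, the harmonic vibrations' zero-point energy is added to the electronic energy.

In electronic energy, the cyclopentyl member has a barrier of 42.4 kcal/mol and the propyl member one of 49.8 kcal/mol: the cyclopentyl member has the lower barrier, by 7.4 kcal/mol.

For the cyclopentyl member the barrier in the zero-point-corrected energy is 37.8 kcal/mol, for the propyl member it is 44.8 kcal/mol: the cyclopentyl member has the lower barrier, by 7.0 kcal/mol.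

The barriers move by -4.6 kcal/mol for the cyclopentyl member and by -5.0 kcal/mol for the propyl member between electronic energy and the zero-point-corrected energy; the propyl member's barrier less the cyclopentyl member's makes a gap of +7.4 kcal/mol before the change and of +7.0 kcal/mol after, a move of 0.4 kcal/mol.

Across 157 counted pairs of 169 reactions in this class, by size, the median move is 4.6 kcal/mol for a barrier and 0.2 kcal/mol for a gap, and eight gaps of ten move by 0.4 kcal/mol or less; where the gap is called in electronic energy, in 105 pairs, the order holds in the zero-point-corrected energy in 102, turns in none and is too close to call in 3; this pair is among those counted.

With a further pair of the class in view, the gap in electronic energy carries over to the zero-point-corrected energy as it is, within 0.4 kcal/mol in eight cases of ten; a barrier by itself moves by 4.6 kcal/mol in the median, at least twice as far as a gap (0.2 kcal/mol); these numbers leave aside how near the harmonic treatment comes to the truth.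

This pair's own move of the gap, 0.4 kcal/mol, lies within the 0.4 kcal/mol that covers eight cases of ten; the cyclopentyl member has the lower barrier in electronic energy and in the zero-point-corrected energy alike: the order holds.

How often such an estimate holds was counted on some computed cases of the class; for further cases it may hold less often.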